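`CC(=O)[C:1]#[N+:2][O-:3].FC(F)(F)[C:9]#[CH:8]`

The ring of atoms to watch has five members: C1, N2 and O3 from one molecule, C9 and C8 from the other, in `CC(=O)[C:1]#[N+:2][O-:3].FC(F)(F)[C:9]#[CH:8]>>CC(=O)[c:1]1[n:2][o:3][c:9](C(F)(F)F)[cH:8]1`. Note to self, read the partners off carefully. One is a three-atom chain: C1 is triply bonded to N2, N2 carries a formal positive charge, and O3, singly bonded to N2, carries a formal negative charge. An acetyl group sits on C1, with its carbonyl carbon joined directly to that end of the chain. The other partner is trifluoropropyne: C9 and C8 share a triple bond, C9 bears the trifluoromethyl group and C8 bears a hydrogen. Two bonds form in this step: C1-C8 joins the carbon end of the chain to the hydrogen-bearing carbon, and O3-C9 joins the oxygen end of the chain to the carbon with the trifluoromethyl group. Neither C1-N2 nor C8-C9 stays triple. New in the product is one ring of five atoms, closed by those two bonds, and N2 and O3 end up without formal charges.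

We have computed 42 reactions of this reaction's class ourselves and counted them into a card (the numbers of one class's reactions, counted together); as drawn, each of them is a 1,3-dipolar cycloaddition of a nitrile oxide to an alkyne; they all pair a nitrile oxide with a terminal alkyne; for each the path counted is the one that bonds the substituted carbon of the alkyne to the oxygen end of the dipole. The level is ωB97M-V/def2-TZVP//B3LYP-D3(BJ)/def2-SVP in the gas phase, the energies are electronic, and a barrier counts from the separated molecules. The card's barriers have a median of 11.2 kcal/mol; eight of ten lie between 8.6 kcal/mol and 14.7 kcal/mol. As an estimate for a member left out, the median of the others has a mean absolute error of 2.3 kcal/mol; for 50% of the members it lies within two kcal/mol. For this reaction the estimate, the median of the other members, is 11.3 kcal/mol. Calculated, this reaction's barrier is 9.4 kcal/mol. This reaction's barrier falls inside the span of eight of ten of the card's barriers. Estimate and calculation lie 1.9 kcal/mol apart, the estimate too high; on the mean the card errs by 2.3 kcal/mol, so this miss is about as large. At the saddle point, the card has C1-C8 between 2.10 Å and 2.21 Å in eight of ten reactions and estimates 2.16 Å; calculated: 2.16 Å; the card has O3-C9 between 2.39 Å and 3.02 Å in eight of ten reactions and estimates 2.68 Å; calculated: 2.51 Å.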